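Let us begin with the bonds, and you can follow them on the labelled reaction `C[CH:3]=O.C/[C:7](O)=[C:6](/N)O>>C[C:3](=O)[C@:6](N)(O)[C@@H:7](C)O`. C3-H3 breaks, so the aldehyde carbon of `C[CH:3]=O` gives up its hydrogen. C6-C3 forms, which ties that carbonyl carbon to the alkene carbon that carries the amino group and a hydroxyl group. C7-H3 forms, and this places the hydrogen on the neighbouring alkene carbon, the one with the methyl group and the other hydroxyl group. What happens to the double bond of `C/[C:7](O)=[C:6](/N)O`? C6-C7 drops to a single bond, as you can read in the product `CC(=O)[C@](N)(O)[C@@H](C)O`.

Now count the atoms that take part: C3, H3, C7 and C6. At the saddle point these reacting atoms form a ring of four atoms.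

Where do the geometries come from? The saddle point and the minima on both sides of it were optimised once, and each further level is a single point on those structures. Here is the convention for everything that comes next: the level is B3LYP-D3(BJ)/def2-SVP in the gas phase and the energies are given in electronic energy, unless something else is named; a barrier is counted from the separated molecules.

Two things are open, and you may keep them as questions. How high is the barrier at each of the three levels? And by how much does the number differ when you leave the geometry's own level?

Take the barriers before anything else. In the calculation, the barrier in electronic energy above the separated molecules in the gas phase, always with the saddle point and the minima on both sides as optimised at B3LYP-D3(BJ)/def2-SVP, comes to 20.8 kcal/mol at B3LYP-D3(BJ)/def2-SVP, 28.0 kcal/mol at M06-2X/def2-TZVP and 25.9 kcal/mol at ωB97M-V/def2-TZVP.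

Then come the shifts against the geometry's own level, one level after the other. For this saddle point, going from B3LYP-D3(BJ)/def2-SVP to M06-2X/def2-TZVP//B3LYP-D3(BJ)/def2-SVP, in electronic energy in the gas phase, raises the barrier, counted from the separated molecules, by 7.2 kcal/mol. With the remaining level, going from B3LYP-D3(BJ)/def2-SVP to ωB97M-V/def2-TZVP//B3LYP-D3(BJ)/def2-SVP, in electronic energy in the gas phase, raises the barrier, counted from the separated molecules, by 5.1 kcal/mol.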